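`CC(=O)[C:1]1=[C:8](C)[N:10](C)[C:9](=[O:3])[C:5]1=[O:6]>>CC(=O)[C:1](/[C:8](C)=[N:10]/C)=[C:5]=[O:6].[C-:9]#[O+:3]`

`CCOC(=O)[C:1]1=[C:8](C)[N:10](C)[C:9](=[O:3])[C:5]1=[O:6]>>CCOC(=O)[C:1](/[C:8](C)=[N:10]/C)=[C:5]=[O:6].[C-:9]#[O+:3]`

Each of the two reactions drawn here, read from left to right, is a loss of carbon monoxide from a pyrrole-2,3-dione to an imidoylketene.

Common to both reactions is a five-membered ring of C1, C8, N10, C9 and C5. C1 and C8 are joined by a double bond, C8 carries a methyl group, and N10, the ring nitrogen, carries another. C9 and C5 are adjacent carbonyl carbons, with O3 on C9 and O6 on C5. In the acetyl member and in the ethoxycarbonyl member alike, two ring bonds break, N10-C9 and C9-C5, and no new bond forms between atoms that were apart. C9 leaves the ring with O3, and the remaining four ring atoms open into a chain. In that chain C5-C1 rises to a double bond, C1-C8 drops to a single bond and N10-C8 rises to a double bond; in the departing fragment C9-O3 rises to a triple bond. C5 keeps O6 and ends as the ketene carbon, and N10 keeps its methyl group. The one group that is changed is the substituent on C1: an acetyl group in the acetyl member, an ethoxycarbonyl group in the ethoxycarbonyl member. C1 is an end of neither broken bond; it stands next to C5, an end of C9-C5. The products are an imidoylketene bearing that group on C1, and carbon monoxide.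

The numbers compared are electronic energies at B3LYP-D3(BJ)/def2-SVP; either member's barrier starts from the reactant at its lowest located minimum; the geometries come from the gas phase for both media; two barriers that lie 1.0 kcal/mol or less apart count as too close to call. The acetyl member's barrier stands at 50.4 kcal/mol and the ethoxycarbonyl member's at 48.1 kcal/mol in the gas phase; the ethoxycarbonyl member's is the lower by 2.3 kcal/mol. For the acetyl member the barrier in a conductor-like polarizable continuum model of acetonitrile is 56.2 kcal/mol, for the ethoxycarbonyl member it is 55.2 kcal/mol; at 1.0 kcal/mol apart the two are too close to call. The barriers move by +5.8 kcal/mol for the acetyl member and by +7.1 kcal/mol for the ethoxycarbonyl member between the gas phase and the conductor-like model of acetonitrile; with its sign, as the ethoxycarbonyl member's barrier less the acetyl member's, the gap reads -2.3 kcal/mol and then -1.0 kcal/mol: a move of 1.3 kcal/mol. Across 218 counted pairs of 155 reactions in this class, by size, the median move is 5.0 kcal/mol for a barrier and 0.6 kcal/mol for a gap, and eight gaps of ten move by 1.5 kcal/mol or less; where the gap is called in the gas phase, in 152 pairs, the order holds in the conductor-like model of acetonitrile in 138, turns in none and is too close to call in 14; this pair is among those counted. Turning to a further pair of the class, the gap in the conductor-like model of acetonitrile is estimated as the gap in the gas phase, plus or minus 1.5 kcal/mol in eight cases of ten; against a gap's 0.6 kcal/mol, a barrier's own median move is 5.0 kcal/mol: twice as much or more; none of these numbers says how accurate the continuum model is. With 1.3 kcal/mol, the move of this pair's gap lies within the allowance of 1.5 kcal/mol; the pair's order, called in the gas phase, comes too close to call in the conductor-like model of acetonitrile.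

How often such an estimate holds was counted on some computed cases of the class; for further cases it may hold less often.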